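Read from the structures of `C[N:5]1[C:1](=[O:4])[C:8](=O)[C:6](Cl)=[C:9]1c1cccc(Cl)c1>>C/[N:5]=[C:9](\c1cccc(Cl)c1)[C:6](Cl)=[C:8]=O.[C-:1]#[O+:4]`, a methyl group sits on N5, a meta-chlorophenyl group on C9 and a chlorine atom on C6. The step drawn here, read from left to right, is a loss of carbon monoxide from a pyrrole-2,3-dione to an imidoylketene. In the reactant, five atoms make up the ring: N5, C1, C8, C6 and C9. C1 is a carbonyl carbon bearing O4, bonded to N5 on one side and to C8 on the other. C8 is a second carbonyl carbon, bonded to C6. C6 and C9 are joined by a carbon-carbon double bond, and C9 is bonded to N5. The two bonds that break, N5-C1 and C1-C8, are the two that hold C1 in the ring. C1 ends as the carbon of carbon monoxide, and C1-O4, drawn double in the reactant, is drawn triple there, with a formal negative charge on C1 and a formal positive charge on O4. The other product is an open chain. N5-C9 rises to a double bond, and N5 is an imine nitrogen in this product. In the reactant N5 has three neighbours, the methyl carbon, C1 and C9; in the open chain it has two. C6-C9 drops to a single bond. C8-C6 rises to a double bond, and C8, doubly bonded to its oxygen as well, is the ketene carbon bearing two double bonds. One level serves throughout, B3LYP-D3(BJ)/def2-SVP, and the energies are electronic; the zero of every barrier is the reactant at its lowest located minimum; a solvent model enters by single points alone, on the geometries optimised in the gas phase. This step's barrier is 50.4 kcal/mol in the gas phase and 53.2 kcal/mol in a conductor-like polarizable continuum model of toluene; the shift with the change of medium is +2.8 kcal/mol. Taking the 245 counted steps of the class together, the barrier shifts by a median of +2.8 kcal/mol, in eight of ten steps by +2.1 kcal/mol to +3.2 kcal/mol; this step belongs to those counted and lies within that span. Turning to a further step of this class, the barrier in the conductor-like model of toluene is estimated as the one in the gas phase plus 2.8 kcal/mol, plus or minus 0.7 kcal/mol, the farthest that the span runs from its median; the margin is on the shift alone, not on how true the continuum model is. Put to this step, the rule gives 50.4 kcal/mol plus 2.8 kcal/mol, or 53.2 kcal/mol: to the tenth the barrier computed in the conductor-like model of toluene; with nothing added the gap would be 2.8 kcal/mol.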